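What barrier, what lengths for the two forming bonds and what kind of transition state belong to the step `N#Cc1ccc([N:2]=[N+:1]=[N-:6])cc1.CC(=O)[C:9](C)=[CH2:8]>>CC(=O)[C@@:9]1(C)[N:6]=[N:1][N:2](c2ccc(C#N)cc2)[CH2:8]1`?

On first seeing the structures, the forecaster thought that the bare methylene end C8 would be open and easy to approach. It reasoned that C8 should also be the electron-poor end of the conjugated system, so that N2-C8 would be well advanced. The forecaster expected C9 to be harder to reach as a quaternary center carrying the acetyl and methyl groups. It judged C9 to be the less electrophilic end, and it expected N6-C9 to stay noticeably longer than N2-C8. The forecaster reasoned that the cyano group would slightly weaken the donor character of the azide toward the alkene. It expected the extra methyl group on C9 to add a further cost to the barrier. The forecaster pictured both forming bonds still long and the azide only partly bent, and it judged the transition state to be central.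

The step drawn here, read from left to right, is a 1,3-dipolar cycloaddition of an azide to an alkene. Partner A is `N#Cc1ccc([N:2]=[N+:1]=[N-:6])cc1`, which bears N1, N2 and N6, and partner B is `[CH2:8]=[C:9](C)C(C)=O`, which bears C8 and C9. Read off the drawing, N2 carries the aryl ring, C8 is a methylene end and C9 bears a methyl and an acetyl group. Two bonds form, N2-C8 and N6-C9, and the product is a ring of five atoms, N1, N2, N6, C8 and C9.

The separate molecules offer their frontier orbitals to each other. Partner A has the HOMO of partner A at -6.9 eV at B3LYP-D3(BJ)/def2-SVP and the LUMO of partner A at -2.1 eV at B3LYP-D3(BJ)/def2-SVP. Partner B has the HOMO of partner B at -6.8 eV at B3LYP-D3(BJ)/def2-SVP and the LUMO of partner B at -1.5 eV at B3LYP-D3(BJ)/def2-SVP. The gap from the HOMO of partner B to the LUMO of partner A at B3LYP-D3(BJ)/def2-SVP, 4.7 eV, is smaller than the gap from the HOMO of partner A to the LUMO of partner B at B3LYP-D3(BJ)/def2-SVP, 5.4 eV.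

The path has a single stage, and its saddle point has a single imaginary frequency of 352i cm-1. Here the level is ωB97M-V/def2-TZVP//B3LYP-D3(BJ)/def2-SVP in the gas phase, energies are told in electronic energy and a barrier is measured from the separated molecules, save where something else is named. The calculation gives an 18.0 kcal/mol barrier in electronic energy above the separated molecules at ωB97M-V/def2-TZVP//B3LYP-D3(BJ)/def2-SVP in the gas phase. The blind forecast of 20.0 kcal/mol for the barrier in electronic energy above the separated molecules at ωB97M-V/def2-TZVP//B3LYP-D3(BJ)/def2-SVP in the gas phase proved 2.0 kcal/mol too high, which counts as a hit. For the step as a whole it returns a reaction energy that comes to -30.9 kcal/mol in electronic energy between the separate, relaxed molecules of the two sides at ωB97M-V/def2-TZVP//B3LYP-D3(BJ)/def2-SVP in the gas phase.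

Now the geometry of the saddle point. The optimised structure has N2-C8 at 2.10 Å at the transition state. The forecast of 2.12 Å for N2-C8 proved 0.02 Å too long, which counts as a hit. The other forming bond comes out as N6-C9 at 2.24 Å. The forecast of 2.40 Å for N6-C9 proved 0.16 Å too long. The finished ring carries N2-C8 at 1.46 Å at the product end of the path and N6-C9 at 1.50 Å.

Bond orders are Wiberg bond orders in the IAO basis and charges are IAO charges, at B3LYP-D3(BJ)/def2-SVP. The forming bonds appear as N2-C8 with a bond order of 0.35 at the transition state and N6-C9 with a bond order of 0.29. The bonds of the two partners appear as N2-N1 with a bond order of 1.38, N1-N6 with a bond order of 2.12 and C8-C9 with a bond order of 1.49. Between the two molecules, partner B has given up 0.04 e of charge at the transition state, and partner A has taken up 0.04 e of charge at the transition state.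

How far has the step come at the saddle point? N2-C8 has made 36% of its change in bond order at the transition state, and N6-C9 has made 31% of its change in bond order. On average the two forming bonds stand at 33% of their change in bond order. The blind forecast that the transition state would be central does not hold: the saddle point is early.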